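Which bonds have to be made and which broken in `C[C:2](=[O:6])[C@H:1](c1ccccn1)[SiH3:7]>>C/[C:2]([O:6][SiH3:7])=[CH:1]\c1ccccn1`?

The bond to make is Si7-O6, and the bond to break is Si7-C1. As drawn, from left to right, this step is a 1,3-shift of a silyl group from carbon to oxygen.

Take the reactant on the left. It is a ketone: the carbonyl carbon C2 holds O6 by a double bond and also carries a methyl group and C1. C1 is a stereocentre with four different partners: C2, one hydrogen, the silyl group through Si7, and a pyridine ring attached at the ring carbon next to the nitrogen. Si7 bears three hydrogens.

The product on the right is a silyl enol ether, in which O6 links C2 to the silyl group. C2-O6 drops to a single bond, and C1-C2 rises to a double bond. C1 now has three partners, namely C2, its hydrogen and the pyridine ring, and the stereocentre is gone. Across the new double bond, the drawing places the methyl group and the pyridine ring on the same side, with O6 opposite the ring.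

By reaction energy is meant the difference between the reactant and the product, each at its lowest located minimum; electronic energies in the gas phase are used throughout; the geometries come from B3LYP-D3(BJ)/def2-SVP and stay the same at both levels. This step's reaction energy reads -12.5 kcal/mol at M06-2X/def2-TZVP and -8.8 kcal/mol at ωB97M-V/def2-TZVP; that is a shift of +3.7 kcal/mol. In this class, with 203 steps counted, the shift has a median of +2.9 kcal/mol, eight of ten from +2.5 kcal/mol to +3.4 kcal/mol; among those counted, this step lies over that span. For a further step in this class, add 2.9 kcal/mol to its reaction energy at M06-2X/def2-TZVP to estimate the one at ωB97M-V/def2-TZVP, with a margin of 0.5 kcal/mol (how far the span above reaches from its median); the margin is on the shift between the two levels alone, not on how accurate either level is. On this step: -12.5 kcal/mol plus 2.9 kcal/mol gives -9.6 kcal/mol; the calculation at ωB97M-V/def2-TZVP has -8.8 kcal/mol, 0.8 kcal/mol away, outside the margin.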